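Question: what has to change in the step `CC[S:3]([CH2:4][CH3:2])=[N:5]S(=O)(=O)c1ccc(Br)cc1>>[CH2:2]=[CH2:4].CC[S:3][NH:5]S(=O)(=O)c1ccc(Br)cc1`, and what sits at its reacting atoms?

The bond H2-N5 has to be made, and the bonds H2-C2 and C4-S3 have to be broken. As drawn, from left to right, this step is a syn elimination of a sulfilimine over five centres, the nitrogen taking the beta hydrogen, giving an alkene and a sulfenamide.

The reactant is a sulfilimine: S3 carries two ethyl groups and a double bond to N5. One of these ethyl groups supplies the reacting carbons: C4 is its methylene carbon, bonded to S3, and C2 is its methyl carbon, which holds H2. N5 carries one further group, a sulfonyl group whose sulfur bears two oxo oxygens and a benzene ring with bromine para to that sulfur. H2 passes from C2 to N5. C4 parts from S3, and C2-C4 rises to a double bond. C2 and C4, each now a methylene end, make up ethene, `[CH2:2]=[CH2:4]`. The second product, `CC[S:3][NH:5]S(=O)(=O)c1ccc(Br)cc1`, is the sulfenamide: S3 is bonded to an ethyl group and to N5, and N5 is bonded to S3, the former H2 and the sulfonyl sulfur. The sulfur-nitrogen bond is drawn double on the left of the reaction and single on the right. S3 has three neighbours in the reactant and two in the sulfenamide, while N5 has two in the reactant and three in the sulfenamide.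

The level is B3LYP-D3(BJ)/def2-SVP throughout, and the kind of energy is electronic; barriers are heights above the reactant at its lowest located minimum; a solvent model enters by single points alone, on the geometries optimised in the gas phase. In the gas phase this step's barrier is 23.4 kcal/mol; in a conductor-like polarizable continuum model of acetonitrile it is 27.5 kcal/mol: a change of +4.1 kcal/mol. In the class as counted, 95 steps, the same change of medium shifts the barrier by +3.5 kcal/mol in the median, and by +1.3 kcal/mol to +4.6 kcal/mol in eight of ten; this step, itself counted, lies within that span. For a further step that belongs to this class, the barrier in the gas phase plus 3.5 kcal/mol serves as the estimate of the one in the conductor-like model of acetonitrile, in most cases within 2.2 kcal/mol, the span's greatest distance from the median; the margin speaks of the shift alone and leaves open whether the continuum model is right; with 2.2 kcal/mol of margin on 3.5 kcal/mol, eight cases of ten share the sign of the shift, while its size runs from +1.3 kcal/mol to +4.6 kcal/mol: which way is settled, how far is not. On the present step 23.4 kcal/mol plus 3.5 kcal/mol comes out at 26.9 kcal/mol, while the conductor-like model of acetonitrile gives 27.5 kcal/mol, so that 0.6 kcal/mol lies between the two, inside the margin; without the 3.5 kcal/mol of the rule the gap is 4.1 kcal/mol.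

How often such an estimate holds was counted on some computed cases of the class; for further cases it may hold less often.

B3LYP-D3(BJ)/def2-SVP puts this step's gas-phase barrier too low: on the same geometries ωB97M-V/def2-TZVP gives 35.1 kcal/mol.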